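What sits on the reacting atoms before anything moves? Take the hydroxymethyl member as drawn: `C[N-:7][N+:4]#[C:6]c1ccc([N+](=O)[O-])cc1.OC[C:5]#[CH:8]>>C[n:7]1[n:4][c:6](-c2ccc([N+](=O)[O-])cc2)[cH:8][c:5]1CO`. N7 carries a methyl group and C6 carries a nitrophenyl ring, with N4 between them. At the other partner, C8 carries hydrogen and C5 carries the group that varies. Two bonds form in every member, C6-C8 and N7-C5, and a five-membered ring closes.

What differs, and how near the reacting atoms does it stand? The molecule `C[N-][N+]#Cc1ccc([N+](=O)[O-])cc1` is common to all four members, and the change lies on C5 alone. In three partners a carbon stands on C5: the methyl member `[CH:8]#[C:5]C`, the ethyl member `[CH:8]#[C:5]CC` and the hydroxymethyl member `[CH:8]#[C:5]CO`, whose carbon also bears oxygen. In the methylthio member `[CH:8]#[C:5]SC`, sulfur stands on C5 directly.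

What would one predict from these drawings? The forecaster reasoned that positive character would build at C5 in the transition state, so that the group there should decide the barriers. The forecaster expected that sulfur would be best at this, because its lone pair should stabilize that positive character, and mistakenly held that the lone pair should also lower the alkyne's empty orbital, which lone-pair donation by itself raises. On the forecaster's reasoning, the methylthio member should therefore have the lowest barrier. The hydroxymethyl group should lower that orbital a little and might reach the other molecule through a weak contact of its hydroxyl. The forecaster thought that this would put it below the ethyl and methyl members. The forecaster judged that the extra carbon of ethyl would add a little contact with the aryl group (a mistake, since the group on C5 comes to lie beside the methyl on N7, away from the aryl group) and put it just below methyl. Methyl would then have the highest barrier of the four.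

Before any comparison, what exactly is being counted? Energies are given in electronic energy at ωB97M-V/def2-TZVP//B3LYP-D3(BJ)/def2-SVP in the gas phase and a barrier is counted from the separated molecules, unless something else is named.

Now the four barriers. The blind forecast that the barriers would rise in the order the methylthio member, the hydroxymethyl member, the ethyl member and the methyl member does not hold: in rising order of the barrier in electronic energy above the separated molecules at ωB97M-V/def2-TZVP//B3LYP-D3(BJ)/def2-SVP in the gas phase: the hydroxymethyl member, 2.4 kcal/mol; the methylthio member, 3.8 kcal/mol; the ethyl member, 6.4 kcal/mol, and the methyl member, 6.9 kcal/mol, about the same.

How wide is the whole spread? The calculation puts it at a range of 4.5 kcal/mol between the lowest and the highest value of the barrier in electronic energy above the separated molecules at ωB97M-V/def2-TZVP//B3LYP-D3(BJ)/def2-SVP in the gas phase in the series. Does that width depend on the method? A second method gives a range of 6.6 kcal/mol between the lowest and the highest value of the barrier in electronic energy above the separated molecules at B3LYP-D3(BJ)/def2-SVP in the gas phase in the series.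

What might travel with these barriers? The first candidate is the energy released overall. In rising order of the reaction energy in electronic energy between the separate, relaxed molecules of the two sides at ωB97M-V/def2-TZVP//B3LYP-D3(BJ)/def2-SVP in the gas phase: the hydroxymethyl member, -119.9 kcal/mol; the ethyl member, -117.7 kcal/mol, and the methylthio member, -117.7 kcal/mol, and the methyl member, -117.2 kcal/mol, about the same.

How far have the new bonds come at the saddle point? A definition has to stand first: by bond order is meant the Wiberg bond order in the IAO basis, at B3LYP-D3(BJ)/def2-SVP. The transition state is early in all four members. In numbers, the two forming bonds have made 16% of their change in bond order on average at the transition state of the hydroxymethyl member, and the two forming bonds have made 14% of their change in bond order on average at the transition state of the methylthio member. For the remaining pair, the two forming bonds have made 15% of their change in bond order on average at the transition state of the methyl member, and the two forming bonds have made 15% of their change in bond order on average at the transition state of the ethyl member.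

How evenly do the two bonds change? The optimised structures have a synchronicity of 0.76 at the transition state of the hydroxymethyl member and a synchronicity of 0.78 at the transition state of the methylthio member. Beside these stand a synchronicity of 0.83 at the transition state of the methyl member and a synchronicity of 0.85 at the transition state of the ethyl member.

That leaves the distances themselves. In rising order of the length of C6-C8 at the transition state: the hydroxymethyl member, 2.24 Å; the methylthio member, 2.29 Å, and the methyl member, 2.30 Å, and the ethyl member, 2.32 Å, about the same. The other forming bond needs its own check: the calculation has N7-C5 measuring 2.60 Å at the transition state of the hydroxymethyl member and N7-C5 measuring 2.56 Å at the transition state of the methylthio member. Beside these stand N7-C5 measuring 2.53 Å at the transition state of the methyl member and N7-C5 measuring 2.51 Å at the transition state of the ethyl member.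

Does the N7-C5 distance go along with the barrier?

Among the four members, in every pair that differs in both, the lower barrier in electronic energy above the separated molecules at ωB97M-V/def2-TZVP//B3LYP-D3(BJ)/def2-SVP in the gas phase goes with the longer N7-C5 distance at the transition state; in one further pair the barrier differs though that distance does not.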